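In `N#CC[N:8]=[N+:7]=[N-:6].Brc1ccc([C:5]#[CH:4])cc1>>N#CC[n:8]1[n:7][n:6][cH:4][c:5]1-c1ccc(Br)cc1`, the cyanomethyl group sits on N8 of the azide, whose other end is N6, and the para-bromophenyl ring sits on C5 of the alkyne, whose other end is C4, a carbon bearing hydrogen. The step drawn here, read from left to right, is a 1,3-dipolar cycloaddition of an azide to an alkyne. Two bonds form, N8-C5 and N6-C4. The product carries the aryl ring on C5 beside the cyanomethyl group on N8, in a ring of five atoms.

The forecaster reasoned that the cyanomethyl group would draw electron density from the azide. It expected the bromophenyl group to polarise the alkyne and make C4 the more nucleophilic end. The forecaster judged that this polarisation would help only slightly. The aryl group beside the cyanomethyl group was expected to cost energy at the transition state and cancel part of that help. The forecaster reasoned that the azide must bend and the alkyne must distort to reach that geometry. It expected a barrier somewhat above that of unactivated partners. For the overall change, the forecaster reasoned that one carbon-carbon pi bond and one nitrogen-nitrogen pi bond would become two sigma bonds in the new ring. It expected the step to release energy, with a small gain from conjugation of the aryl group and a partial offset from the adjacent substituents.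

The level is ωB97M-V/def2-TZVP//B3LYP-D3(BJ)/def2-SVP in the gas phase, the energies are given in electronic energy and a barrier is counted from the separated molecules, unless something else is named. The calculation gives the step a barrier of 17.7 kcal/mol in electronic energy above the separated molecules at ωB97M-V/def2-TZVP//B3LYP-D3(BJ)/def2-SVP in the gas phase. The blind forecast of 26.0 kcal/mol for the barrier in electronic energy above the separated molecules at ωB97M-V/def2-TZVP//B3LYP-D3(BJ)/def2-SVP in the gas phase came out 8.3 kcal/mol too high.

Zero-point energy comes first, with a barrier of 18.2 kcal/mol in electronic energy with zero-point energy above the separated molecules at ωB97M-V/def2-TZVP//B3LYP-D3(BJ)/def2-SVP in the gas phase. Enthalpy brings a barrier of 17.9 kcal/mol in enthalpy above the separated molecules at ωB97M-V/def2-TZVP//B3LYP-D3(BJ)/def2-SVP in the gas phase. The next kind of energy carries a barrier of 29.7 kcal/mol in free energy (harmonic, 1 atm) above the separated molecules at ωB97M-V/def2-TZVP//B3LYP-D3(BJ)/def2-SVP in the gas phase. Treatment of the low modes brings a barrier of 31.3 kcal/mol in free energy (low modes after Grimme, 1 atm) above the separated molecules at ωB97M-V/def2-TZVP//B3LYP-D3(BJ)/def2-SVP in the gas phase. The standard state of a free energy for dissolved species is the reference concentration assigned to each of them, a molar concentration in place of a gas pressure. Under that reference comes a barrier of 27.8 kcal/mol in free energy (harmonic, 1 M) above the separated molecules at ωB97M-V/def2-TZVP//B3LYP-D3(BJ)/def2-SVP in the gas phase. Its partner is a barrier of 29.4 kcal/mol in free energy (low modes after Grimme, 1 M) above the separated molecules at ωB97M-V/def2-TZVP//B3LYP-D3(BJ)/def2-SVP in the gas phase.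

The level of theory is the next thing to vary. With the saddle point and the minima on both sides kept as optimised at B3LYP-D3(BJ)/def2-SVP, the barrier in electronic energy above the separated molecules in the gas phase comes to 11.6 kcal/mol at B3LYP-D3(BJ)/def2-SVP, 10.1 kcal/mol at B3LYP-D3(BJ)/6-31G(d), 20.7 kcal/mol at M06-2X/def2-TZVP, 11.6 kcal/mol at PBE0-D3(BJ)/def2-SVP and 17.7 kcal/mol at ωB97M-V/def2-TZVP. Shift by shift, going from B3LYP-D3(BJ)/def2-SVP to B3LYP-D3(BJ)/6-31G(d)//B3LYP-D3(BJ)/def2-SVP, in electronic energy in the gas phase, lowers the barrier, counted from the separated molecules, by 1.5 kcal/mol. Going from B3LYP-D3(BJ)/def2-SVP to PBE0-D3(BJ)/def2-SVP//B3LYP-D3(BJ)/def2-SVP, in electronic energy in the gas phase, moves the barrier, counted from the separated molecules, by 0.0 kcal/mol: the two values count as about the same. Going from B3LYP-D3(BJ)/def2-SVP to M06-2X/def2-TZVP//B3LYP-D3(BJ)/def2-SVP, in electronic energy in the gas phase, raises the barrier, counted from the separated molecules, by 9.1 kcal/mol.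

The step leads on to the triazole. The path has a -67.2 kcal/mol reaction energy in electronic energy between the minima at the two ends of the path at ωB97M-V/def2-TZVP//B3LYP-D3(BJ)/def2-SVP in the gas phase. It also has a -65.9 kcal/mol reaction energy in electronic energy between the minima at the two ends of the path at B3LYP-D3(BJ)/def2-SVP in the gas phase. The calculation adds a -73.1 kcal/mol reaction energy in electronic energy between the separate, relaxed molecules of the two sides at ωB97M-V/def2-TZVP//B3LYP-D3(BJ)/def2-SVP in the gas phase. The blind forecast of -60.0 kcal/mol for the reaction energy in electronic energy between the separate, relaxed molecules of the two sides at ωB97M-V/def2-TZVP//B3LYP-D3(BJ)/def2-SVP in the gas phase came out 13.1 kcal/mol too high.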